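`[CH2:1]=[S+:8][O-:4].CC(=O)[C:7]#[CH:9]`

Start with the bonds C1-C7 and O4-C9, and find their atoms in the reaction as drawn: `[CH2:1]=[S+:8][O-:4].CC(=O)[C:7]#[CH:9]>>CC(=O)[C:7]1=[CH:9][O:4][S:8][CH2:1]1`. The step drawn here, read from left to right, is a 1,3-dipolar cycloaddition of a sulfine (a thiocarbonyl oxide) to an alkyne.

What are you looking at on the left? The sulfine is a chain of three atoms: C1, a methylene end, is doubly bonded to S8, which bears the positive formal charge and a single bond to O4, which bears the negative one. Its partner is a ketone with a terminal alkyne: C9 carries one hydrogen, and C7 carries the acetyl group. And on the right? You have one molecule, a five-membered ring of C1, C7, C9, O4 and S8. C1-C7 and O4-C9 are the two new bonds. Which bonds are gone? No pair of atoms comes apart outright. C1-S8 drops to a single bond, and C7-C9 drops to a double bond. Both formal charges are gone on the right.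

Each reaction energy is taken between the separate, relaxed molecules of the two sides; only the level of the energy changes: the geometries are those of B3LYP-D3(BJ)/def2-SVP; the comparison is of electronic energies in the gas phase. For this step the calculation gives a reaction energy of -74.1 kcal/mol at B3LYP-D3(BJ)/def2-SVP and of -59.6 kcal/mol at ωB97M-V/def2-TZVP, a shift of +14.5 kcal/mol. Over 679 counted steps of this class, the shift has its median at +11.6 kcal/mol; +9.0 kcal/mol to +13.7 kcal/mol holds eight of ten; among those counted, this step lies over that span. On a further step of the class, the estimate of the reaction energy at ωB97M-V/def2-TZVP is the value at B3LYP-D3(BJ)/def2-SVP plus 11.6 kcal/mol, with a margin of 2.6 kcal/mol, that span's farthest reach from its median; the margin is on the shift between the two levels alone, not on how accurate either level is. This step by the rule: -74.1 kcal/mol plus 11.6 kcal/mol comes to -62.5 kcal/mol, where ωB97M-V/def2-TZVP gives -59.6 kcal/mol; the difference, 2.9 kcal/mol, is outside the margin.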